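`c1c(N)c[c:3]c(OC[CH:5]=[CH2:4])c1C(NC1CCCCC1)=O`

How close do C3 and C5 have to come at the top of this step, and how high is that top? We put the reaction on the board: `c1c(N)c[c:3]c(OC[CH:5]=[CH2:4])c1C(NC1CCCCC1)=O>>[C@@H:5]1([c:3]2c(c(C(=O)NC3CCCCC3)cc(c2)N)OC1)[CH2:4]`. This is a five-membered ring closure by an aryl radical on an allyl group.

Let us read the drawing. In the reactant, C3 is the ring carbon that carries the unpaired electron, and it stands next to the ring carbon bearing the oxygen. That oxygen holds a methylene, and the methylene holds C5, the inner carbon of the double bond, with C4 as the terminal methylene. On the other side of the oxygen-bearing carbon we see the cyclohexyl amide group, and the amino group stands opposite that same carbon. We draw one new bond, C5-C3, and no bond breaks. C4-C5 falls to a single bond, and in the product C4 carries the unpaired electron as a methylene on the new ring.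

We have two questions for the transition state. How long is C5-C3 there, and how long is C4-C5? The calculation finds C5-C3 of length 2.32 Å at the saddle, and beside it C5-C3 measuring 1.52 Å at the product end of the path. For the double bond of the allyl group, we set three pictures side by side: C4-C5 measuring 1.32 Å in the path's first minimum, C4-C5 measuring 1.34 Å at the transition state and C4-C5 measuring 1.48 Å at the product end of the path.

Now the energies: barriers count from the minimum at the start of the path, in gas-phase electronic energy. Both geometries and energies rest on OrbMol v2 (a neural network potential). We find for this step a barrier of 2.5 kcal/mol. And where does the step come to rest? The ring closure carries a -35.1 kcal/mol reaction energy from start to end of the path. A single starting conformer stands behind the barrier. The potential was trained to match ωB97M-V in def2-TZVPD.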